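The bonds to make in `Br[C:3]#[N+:1][O-:4].COC(=O)[C:9]#[C:2]C(C)(C)C>>COC(=O)[c:9]1[o:4][n:1][c:3](Br)[c:2]1C(C)(C)C` are C3-C2 and O4-C9. No bond has to be broken outright. What has to give is bond order: C3-N1 and C2-C9 are each drawn as triple bonds in the reactants, and each ends as a ring bond in the product. N1-O4 joins the same two atoms on both sides of the arrow.

Now the partners, as anyone at the hood reads them. `[O-:4][N+:1]#[C:3]Br` is a nitrile oxide: bromine on C3, C3 tied to N1 by the triple bond, N1 carrying the plus charge and O4 the minus charge. The two ends of that three-atom unit are C3 and O4, and those are the atoms that have to find new partners. `COC(=O)[C:9]#[C:2]C(C)(C)C` is an alkyne with two different ends: C9 carries the methyl ester and C2 carries the tert-butyl group. An alkyne like this offers two ways to line up with the nitrile oxide. This reaction takes the way that joins O4 to C9 and C3 to C2.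

Follow the atoms around and the product `COC(=O)[c:9]1[o:4][n:1][c:3](Br)[c:2]1C(C)(C)C` comes out. The ring runs C9, O4, N1, C3, C2 and back to C9: five atoms, made of three carbons, one nitrogen and one oxygen. C2, with its tert-butyl group, stands in the ring between C3, which keeps the bromine, and C9, which keeps the ester. O4 starts with one bond, to N1, and ends with two ring bonds. Every atom of both reactants ends up in the product: nothing leaves, no hydrogen moves, and there is no by-product to clear away. At the saddle point of this step the reacting atoms form a ring of five atoms. How high is the pass over that ring?

No structure was relaxed in a solvent: each number there rests on single points at the gas-phase geometries and is set against the gas phase; energies are electronic, at B3LYP-D3(BJ)/def2-SVP, the barrier counted from the complex of the two partners; 0.5 kcal/mol or less counts as about the same. In the calculation, the ring closure faces a barrier of 16.5 kcal/mol in the gas phase. For acetonitrile, the conductor-like model raises the barrier by 1.1 kcal/mol; SMD raises it by 1.1 kcal/mol. For toluene, the conductor-like model raises the barrier by 0.6 kcal/mol; SMD raises it by 0.8 kcal/mol. Acetonitrile and toluene leave the barrier about where the other does, 0.5 kcal/mol apart, both in the conductor-like model. The charges are IAO charges. The labelled atoms are C3, N1 and O4 of the nitrile oxide and C2 and C9 of the alkyne, and the bonds that change at them are C3-C2, O4-C9, N1-O4, C3-N1 and C2-C9. The labelled atoms bear 0.25 e less charge, whatever its sign, at the transition state than at the reactant end of the path. Take 100 steps computed alike whose labelled atoms bear over 0.10 e less charge, signs aside, at the transition state: acetonitrile in the conductor-like model lowers the barrier in 31 of them, leaves it about the same in 37 and raises it in 32; this step is among the 32 with the higher barrier; in SMD acetonitrile raises this step's barrier.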